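How does a ring with three nitrogens, on meeting an alkyne, become a ring with one nitrogen and give off dinitrogen?

Good question, and the place to begin is the reactant end, with the two molecules as drawn, each still whole. The step is `FC(F)[c:5]1nc[cH:1][n:8][n:4]1.COc1cccc([C:2]#[CH:9])c1>>COc1cccc(-[c:2]2[c:5](C(F)F)nc[cH:1][cH:9]2)c1.[N:8]#[N:4]`. One partner is `FC(F)[c:5]1nc[cH:1][n:8][n:4]1`, a six-membered ring with three nitrogen atoms. C5 carries the difluoromethyl group and is bonded to N4, N4 is bonded to N8, and N8 is bonded to C1. C5 and C1 stand across the ring from each other, with N4 and N8 on one side and the unlabelled nitrogen and carbon on the other. The other partner is `COc1cccc([C:2]#[CH:9])c1`, where C2 and C9 are the two ends of the triple bond; C2 carries the methoxyphenyl ring and C9 carries a hydrogen.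

Two new bonds form, C5-C2 and C1-C9, and two ring bonds break, C5-N4 and N8-C1. N4 and N8 leave as `N#N`, and what stays is `COc1cccc(-[c:2]2[cH:9][cH:1]cn[c:5]2C(F)F)c1`, with a new six-membered ring of C2, C5, the unlabelled nitrogen and carbon, C1 and C9.

As drawn, from left to right, this step is a Diels-Alder reaction of a triazine or pyridazine with an alkyne in which dinitrogen leaves in the same kinetic step. From the saddle point the path followed at this level leads down to the aromatic ring and dinitrogen and passes the bicyclic adduct's geometry without stopping at a minimum. In the calculation, the path runs in two stages through a single transition state, with no minimum between them.

To follow the path in numbers, unless the sentence names something else, read every energy as electronic energy at B3LYP-D3(BJ)/def2-SVP in the gas phase and every barrier as measured from the complex of the two partners. Also, the bond orders are of Wiberg's kind, in the IAO basis and the charges are IAO charges.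

Now look at C5 and C2, at C1 and C9, and at the ring bonds C5-N4 and N8-C1. Once 1% of the stretch of the path in which the bonds change lies behind, the electronic energy at B3LYP-D3(BJ)/def2-SVP in the gas phase has come to 20.3 kcal/mol above the complex of the two partners; C5-C2 measures 2.72 Å (bond order 0.06), C1-C9 measures 2.35 Å (0.12), C5-N4 measures 1.34 Å (1.41), N8-C1 measures 1.34 Å (1.43).

Where does the transition state lie? 16% of the stretch of the path in which the bonds change lies before the transition state. Is it early or late? Early or late is judged here by the bond orders: on average the four forming and breaking bonds have come 20% of their way at the transition state (early under 40%, late over 60%), which makes it early; the place on the way, in per cent of the stretch, is a second measure. And how high is that saddle point? The calculation finds a barrier that comes to 29.3 kcal/mol in electronic energy above the complex of the two partners at B3LYP-D3(BJ)/def2-SVP in the gas phase, and beside it a barrier that comes to 32.8 kcal/mol in electronic energy above the complex of the two partners at ωB97M-V/def2-TZVP//B3LYP-D3(BJ)/def2-SVP in the gas phase. Which of the two new bonds has come further there? C1-C9 is further along than C5-C2 at the transition state.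

And do the four bonds change together or one after the other? Along the path C1-C9 changes before C5-C2, and along the path C5-N4 lags behind C5-C2. Along the path N8-C1 and C5-N4 change together. Bond by bond, C1-C9 has made half of its change by 24% of the stretch of the path in which the bonds change, C5-C2 has made half of its change by 39% of that stretch and C5-N4 has made half of its change by 67% of that stretch.

Now look again at the same four pairs of atoms, C5 and C2, C1 and C9, C5 and N4, N8 and C1. Once 75% of the stretch of the path in which the bonds change lies behind, the electronic energy at B3LYP-D3(BJ)/def2-SVP in the gas phase has come to 18.5 kcal/mol below the complex of the two partners; C5-C2 measures 1.48 Å (bond order 1.08), C1-C9 measures 1.46 Å (1.15), C5-N4 measures 1.81 Å (0.53), N8-C1 measures 1.82 Å (0.53).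

At 75% of that stretch the path is not yet at its end: the energy there lies 72.2 kcal/mol above the minimum at the product end of the path. For the whole step the calculation gives a reaction energy that comes to -90.7 kcal/mol in electronic energy between the minima at the two ends of the path at B3LYP-D3(BJ)/def2-SVP in the gas phase.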